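`CCC/[C:7](C)=[S+:2]/[O-:8].C[C:3]#[C:1]c1ncco1`

Five atoms make up the ring in which the bonds change: C7, S2 and O8 of the one partner, C1 and C3 of the other. The reaction as drawn runs `CCC/[C:7](C)=[S+:2]/[O-:8].C[C:3]#[C:1]c1ncco1>>CCC[C@:7]1(C)[S:2][O:8][C:1](c2ncco2)=[C:3]1C`. As drawn, from left to right, this step is a 1,3-dipolar cycloaddition of a sulfine (a thiocarbonyl oxide) to an alkyne. In `CCC/[C:7](C)=[S+:2]/[O-:8]`, C7 carries a methyl and a propyl group and is doubly bonded to S2; S2 bears a formal positive charge and is joined to O8, which bears a formal negative charge. In `C[C:3]#[C:1]c1ncco1`, C3 carries a methyl group, C1 carries the oxazole ring, and C3 and C1 are joined by a triple bond. C3 is the carbon that meets C7 and C1 is the carbon that meets O8, so two bonds form: C7-C3 and O8-C1. C7-S2 drops to a single bond. In `CCC[C@:7]1(C)[S:2][O:8][C:1](c2ncco2)=[C:3]1C`, C3-C1 is drawn as a double bond, S2 stands between C7 and O8 in the ring, and C3 stands between C7 and C1. S2 and O8 are joined on both sides of the arrow, and the formal charges drawn on them are gone in the product. The oxazole ring stays as drawn on both sides, and so do the methyl group on C3 and the methyl and propyl groups on C7.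

Two conventions apply to the path. What follows is electronic energy at B3LYP-D3(BJ)/def2-SVP in the gas phase wherever nothing else is named, with each barrier counted from the complex of the two partners. The charges are IAO charges and the bond orders are of Wiberg's kind, in the IAO basis. Where do C7 and C3, and O8 and C1, stand on the way up, and at what energy? In the calculation, at 24% of the stretch of the path in which the bonds change the electronic energy at B3LYP-D3(BJ)/def2-SVP in the gas phase is 24.5 kcal/mol above the complex of the two partners, with C7-C3 at 2.35 Å (bond order 0.21), O8-C1 at 2.36 Å (0.14). Where does the transition state lie? The transition state comes at 36% of the stretch of the path in which the bonds change, and judged by how far the bond changes have come, the transition state is early. How high is the barrier? The calculation gives a barrier in electronic energy above the complex of the two partners at B3LYP-D3(BJ)/def2-SVP in the gas phase that comes to 26.4 kcal/mol. Beside it stands a barrier in electronic energy above the complex of the two partners at ωB97M-V/def2-TZVP//B3LYP-D3(BJ)/def2-SVP in the gas phase that comes to 33.1 kcal/mol. Do C7-C3 and O8-C1 change together or one after the other? As computed, along the path the bonds change in one stage, and along the path C7-C3 changes before O8-C1. C7-C3 reaches half of its change at 44% of the stretch of the path in which the bonds change, and O8-C1 reaches half of its change at 60% of that stretch. The same four atoms, C7, C3, O8 and C1, are the ones to read at the next point. Subsequently, at 49% of the stretch of the path in which the bonds change the electronic energy at B3LYP-D3(BJ)/def2-SVP in the gas phase is 24.1 kcal/mol above the complex of the two partners, with C7-C3 at 2.01 Å (bond order 0.57), O8-C1 at 2.12 Å (0.38). The point at 49% of that stretch is not the path's end: its energy stands 71.8 kcal/mol above the minimum at the product end of the path. The calculation assigns the step a reaction energy of -47.7 kcal/mol in electronic energy between the minima at the two ends of the path at B3LYP-D3(BJ)/def2-SVP in the gas phase. A basis as small as def2-SVP describes oxidised sulfur poorly. With the geometries unchanged, a better level, ωB97M-V/def2-TZVP, gives this step a reaction energy of -40.8 kcal/mol.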